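Which bonds have to be made and broken between the labelled atoms in `COC(=O)C[C:3](=[O:4])[SiH3:5]>>COC(=O)C[C:3][O:4][SiH3:5]`? As drawn, from left to right, this step is a 1,2-shift of silicon from carbon to oxygen in an acylsilane. Si5-O4 forms and Si5-C3 breaks, and that is the whole list of bonds made and broken. What becomes of the bond that joins the other two labelled atoms? C3-O4 drops to a single bond. Now read the reactant from left to right. A methoxy group stands on the ester carbonyl carbon, and one methylene carbon joins that ester group to C3. What does C3 bear? It has three neighbours: the methylene carbon, the doubly bonded O4 and Si5. And Si5? It carries three hydrogens, with C3 as its fourth neighbour. O4 is a terminal carbonyl oxygen, bonded to C3 alone. The molecule is an open chain, and neither side of the arrow has a ring or a formal charge. The ester group and the methylene carbon lie outside the labelled atoms, and their bonds are drawn alike on both sides, so you carry them across as they stand. What is new in the product? The silyl group now stands on O4, which bears C3 and Si5 through two single bonds, and Si5 keeps its three hydrogens. C3 has two neighbours, the methylene carbon and O4, and carries no hydrogen: as drawn, it is a divalent carbon, a carbene centre. Geometries from B3LYP-D3(BJ)/def2-SVP; on them electronic energies in the gas phase, barriers from the reactant at its lowest located minimum. From B3LYP-D3(BJ)/def2-SVP to B3LYP-D3(BJ)/def2-TZVP this step's barrier goes from 39.4 kcal/mol to 35.3 kcal/mol: by -4.1 kcal/mol. The 77 steps of its class computed alike show -3.6 kcal/mol in the median for that change, eight of ten between -4.1 kcal/mol and -3.2 kcal/mol: this step lies at the lower edge of that span. Add the class's median to a barrier at B3LYP-D3(BJ)/def2-SVP: in eight of ten or more of these steps the sum lay within 0.5 kcal/mol of the barrier at B3LYP-D3(BJ)/def2-TZVP; on a next step of the class allow for as much. For this step the sum is 35.8 kcal/mol and the barrier at B3LYP-D3(BJ)/def2-TZVP 35.3 kcal/mol: 0.5 kcal/mol apart, within the allowance; taken as it is, the barrier at B3LYP-D3(BJ)/def2-SVP misses that at B3LYP-D3(BJ)/def2-TZVP by 4.1 kcal/mol; this step is one of the 77 steps counted.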